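How far along its path does the saddle point of the step `C[c:6]1[n:4][n:5][n:7](-c2cccc(-c3cc(F)cc(F)c3)c2)[n:1]1>>C[C:6]#[N+:1][N-:7]c1cccc(-c2cc(F)cc(F)c2)c1.[N:4]#[N:5]` lie, and where does that place it among the steps of its class?

The bonds to be broken are C6-N4 and N7-N5, and the bonds whose order goes up are C6-N1 and N5-N4. Each of these last two joins atoms that are already neighbours in the reactant. The step drawn here, read from left to right, is a loss of dinitrogen from a 2,5-disubstituted tetrazole to a nitrile imine.

The reactant, `C[c:6]1[n:4][n:5][n:7](-c2cccc(-c3cc(F)cc(F)c3)c2)[n:1]1`, is a tetrazole: a five-membered ring of one carbon atom and four nitrogen atoms. Going round the ring from the carbon, the labelled atoms run C6, N4, N5, N7, N1, and back to C6. Breaking C6-N4 and N7-N5 opens the ring at two places and takes out the neighbouring pair N4 and N5. That pair leaves as dinitrogen, `[N:4]#[N:5]`, with N4 and N5 joined by a triple bond. What remains is the open chain of C6, N1 and N7, the nitrile imine `C[C:6]#[N+:1][N-:7]c1cccc(-c2cc(F)cc(F)c2)c1`. As drawn, C6 and N1 share a triple bond in this product, N1 carries a formal positive charge and N7 a formal negative charge. The reactant is drawn with formal charges on none of its atoms.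

Now the groups at the reacting atoms. C6 carries a methyl group and keeps it through the step. N7 carries an aryl group and keeps that too: a phenyl ring bonded to N7 through one of its carbons. This phenyl ring bears, in the meta position, a second phenyl ring, and the second ring has two fluorine atoms, each meta to the bond between the two rings. N1, N4 and N5 carry no substituent. The two ends of the chain in the product, C6 and N7, are therefore the substituted atoms, and N1 between them is bare. Each of the two bonds that break runs from one of these substituted atoms to a bare ring nitrogen: C6 to N4, and N7 to N5. One molecule stands on the left of the arrow and two stand on the right.

A bond's progress is the share made of its change in Wiberg bond order from end to end of the path; the energies, electronic, in the gas phase, at B3LYP-D3(BJ)/def2-SVP, count from the minimum at the reactant end of the path. 38.8 kcal/mol up to the saddle point, +18.0 kcal/mol from end to end of the path. The saddle point has C6-N4 at 1.78 Å (bond order 0.54) and N7-N5 at 2.19 Å (bond order 0.31). 68%: so far, on the mean, the two breaking bonds have come at the saddle point; over 74 steps of the class, computed alike, the median is 68%, and the middle eight tenths run from 67% to 71%: this step lies at that median. Up to a reaction energy of +20.4 kcal/mol, their median, these steps make up the less uphill half, with saddle points at a median of 68%; the other half at 69%: within a point of each other: in this class the two halves do not part; this step is of the less uphill half. From class to class: of the 87 classes computed alike, the third whose median reaction energies are the most downhill (-107.9 kcal/mol to -31.5 kcal/mol) has its classes' saddle points at a median of 27%, the middle third 39%, the third at the uphill end (-9.5 kcal/mol to +39.7 kcal/mol) 51%; this step's class, at +20.4 kcal/mol, is of the last third; for related steps textbooks know this direction, the more downhill the earlier the saddle point, as the Hammond postulate. On a next step of this step's class allow for 3 points to either side of the class's median: eight of ten or more of its steps lie within that.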